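How high is the barrier of this step, and which number should I quote when several are on offer?

Start with the drawing: `COC(=O)c1ccc([N:2]([SiH3:3])[C:6](C)=[O:1])cc1>>COC(=O)c1ccc(/[N:2]=[C:6](\C)[O:1][SiH3:3])cc1`. On the left, N2 carries three groups: an aryl ring with a methyl ester group in the para position, the silyl group around Si3, and C6, which bears a methyl group and is double-bonded to O1. On the right, Si3 sits on O1, and N2 is double-bonded to C6. So Si3-O1 forms and Si3-N2 breaks, while N2-C6 rises to a double bond and C6-O1 drops to a single bond.

The step drawn here, read from left to right, is a 1,3-shift of a silyl group from nitrogen to oxygen.

What might one expect from these structures alone? The forecaster pictured Si3 bound to N2 and O1 at once. It reasoned that silicon would tolerate this arrangement fairly well. It expected the small silyl group to be open to attack by a lone pair on O1. It argued that electron density kept on O1 would make N2 willing to release the silyl group. For the overall energy, the forecaster assumed that the silicon-oxygen bond would be stronger than the silicon-nitrogen bond. It expected the new carbon-nitrogen double bond to conjugate with the aryl ring. It thought the loss of conjugation within the amide would offset some of that gain. The forecaster concluded that the step would run downhill.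

Before any energy, we need a convention: unless something else is named, an energy here is an electronic energy at ωB97M-V/def2-TZVP on geometries from B3LYP-D3(BJ)/def2-SVP in the gas phase, and a barrier is counted from the reactant at its lowest located minimum. On that footing, the calculation arrives at a barrier of 10.3 kcal/mol in electronic energy above the reactant at its lowest located minimum at ωB97M-V/def2-TZVP//B3LYP-D3(BJ)/def2-SVP in the gas phase. The blind forecast of 24.0 kcal/mol for the barrier in electronic energy above the reactant at its lowest located minimum at ωB97M-V/def2-TZVP//B3LYP-D3(BJ)/def2-SVP in the gas phase lies 13.7 kcal/mol over the calculated value.

Now, where does the count begin? Only one molecule takes part here, and the minimum at the reactant end of the path offers a zero of its own. Measured that way, the climb comes out as a barrier of 10.3 kcal/mol in electronic energy above the minimum at the reactant end of the path at ωB97M-V/def2-TZVP//B3LYP-D3(BJ)/def2-SVP in the gas phase.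

Next, keep the geometries and change the level. With the saddle point and the minima on both sides kept as optimised at B3LYP-D3(BJ)/def2-SVP, the barrier in electronic energy above the reactant at its lowest located minimum in the gas phase comes to 11.7 kcal/mol at B3LYP-D3(BJ)/def2-SVP, 10.7 kcal/mol at B3LYP-D3(BJ)/6-31G(d), 9.1 kcal/mol at PBE0-D3(BJ)/def2-TZVP, 12.2 kcal/mol at ωB97X-D/def2-SVP and 10.3 kcal/mol at ωB97M-V/def2-TZVP. Now compare each with the level of the geometries. Going from B3LYP-D3(BJ)/def2-SVP to B3LYP-D3(BJ)/6-31G(d)//B3LYP-D3(BJ)/def2-SVP, in electronic energy in the gas phase, moves the barrier, counted from the reactant at its lowest located minimum, by 1.0 kcal/mol, which counts as about the same. Likewise, going from B3LYP-D3(BJ)/def2-SVP to ωB97X-D/def2-SVP//B3LYP-D3(BJ)/def2-SVP, in electronic energy in the gas phase, moves the barrier, counted from the reactant at its lowest located minimum, by 0.5 kcal/mol, which counts as about the same. The third comparison is this: going from B3LYP-D3(BJ)/def2-SVP to PBE0-D3(BJ)/def2-TZVP//B3LYP-D3(BJ)/def2-SVP, in electronic energy in the gas phase, lowers the barrier, counted from the reactant at its lowest located minimum, by 2.6 kcal/mol.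

The continuum media come last. With acetonitrile, going from the gas phase to a conductor-like polarizable continuum model of acetonitrile at B3LYP-D3(BJ)/def2-SVP, in electronic energy, moves the barrier, counted from the reactant at its lowest located minimum, by 0.1 kcal/mol, which counts as about the same, and going from the gas phase to the SMD (solvation model based on density) continuum model of acetonitrile at B3LYP-D3(BJ)/def2-SVP, in electronic energy, moves the barrier, counted from the reactant at its lowest located minimum, by 0.6 kcal/mol, which counts as about the same. With toluene, going from the gas phase to a conductor-like polarizable continuum model of toluene at B3LYP-D3(BJ)/def2-SVP, in electronic energy, moves the barrier, counted from the reactant at its lowest located minimum, by 0.1 kcal/mol, which counts as about the same, and going from the gas phase to the SMD (solvation model based on density) continuum model of toluene at B3LYP-D3(BJ)/def2-SVP, in electronic energy, moves the barrier, counted from the reactant at its lowest located minimum, by 0.3 kcal/mol, which counts as about the same.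

Where, then, does the step lead? The calculation reports a reaction energy of 0.6 kcal/mol in electronic energy between the minima at the two ends of the path at ωB97M-V/def2-TZVP//B3LYP-D3(BJ)/def2-SVP in the gas phase. The geometry's own level gives a reaction energy of 1.9 kcal/mol in electronic energy between the minima at the two ends of the path at B3LYP-D3(BJ)/def2-SVP in the gas phase. Beside these stands a reaction energy of 0.6 kcal/mol in electronic energy between the separate, relaxed molecules of the two sides at ωB97M-V/def2-TZVP//B3LYP-D3(BJ)/def2-SVP in the gas phase. The blind forecast of -4.0 kcal/mol for the reaction energy in electronic energy between the separate, relaxed molecules of the two sides at ωB97M-V/def2-TZVP//B3LYP-D3(BJ)/def2-SVP in the gas phase lies 4.6 kcal/mol under the calculated value.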